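`FC(F)(F)C(F)(F)[C@H:9]1[CH:3]=[CH:2][CH:4]=[CH:6]1`

One bond has to form, H9-C6, and one has to break, H9-C9. In `FC(F)(F)C(F)(F)[C@H:9]1[CH:3]=[CH:2][CH:4]=[CH:6]1` the hydrogen H9 stands on C9, the ring carbon that also bears the pentafluoroethyl group. In `FC(F)(F)C(F)(F)[C:9]1=[CH:3][CH:2]=[CH:4][CH2:6]1` it stands on the neighbouring ring carbon C6.

What happens to the two double bonds of the five-membered ring? As drawn, C9-C3 rises to a double bond and C3-C2 drops to a single bond. Likewise C2-C4 rises to a double bond and C4-C6 drops to a single bond. The diene unit is kept, moved round the ring by one position, and the fluorinated group now stands on a carbon of a double bond.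

How high is the saddle point of this hydrogen shift, and does the answer depend on the kind of energy that is quoted? A convention comes before any number: what follows is electronic energy at ωB97M-V/def2-TZVP on geometries from B3LYP-D3(BJ)/def2-SVP in the gas phase wherever nothing else is named, with each barrier counted from the reactant at its lowest located minimum.

In that convention the calculation finds a barrier of 26.4 kcal/mol in electronic energy above the reactant at its lowest located minimum at ωB97M-V/def2-TZVP//B3LYP-D3(BJ)/def2-SVP in the gas phase.

What does the zero-point energy do to this number? The vibrational analysis answers that going from electronic energy to electronic energy with zero-point energy at B3LYP-D3(BJ)/def2-SVP in the gas phase lowers the barrier, counted from the reactant at its lowest located minimum, by 2.4 kcal/mol. The result is a barrier of 24.0 kcal/mol in electronic energy with zero-point energy above the reactant at its lowest located minimum at ωB97M-V/def2-TZVP//B3LYP-D3(BJ)/def2-SVP in the gas phase.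

What comes with the thermal terms of the enthalpy? Here going from electronic energy to enthalpy at B3LYP-D3(BJ)/def2-SVP in the gas phase lowers the barrier, counted from the reactant at its lowest located minimum, by 2.5 kcal/mol.

How high is the free-energy barrier? With every mode taken as harmonic, the same saddle point has a barrier of 24.1 kcal/mol in free energy (harmonic, 1 atm) above the reactant at its lowest located minimum at ωB97M-V/def2-TZVP//B3LYP-D3(BJ)/def2-SVP in the gas phase.

Does the treatment of the low modes matter for this molecule, whose side chain carries five fluorine atoms? With that treatment, going from electronic energy to free energy (low modes after Grimme, 1 atm) at B3LYP-D3(BJ)/def2-SVP in the gas phase lowers the barrier, counted from the reactant at its lowest located minimum, by 2.3 kcal/mol. Quoted as a barrier, this is a barrier of 24.1 kcal/mol in free energy (low modes after Grimme, 1 atm) above the reactant at its lowest located minimum at ωB97M-V/def2-TZVP//B3LYP-D3(BJ)/def2-SVP in the gas phase.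

Which standard state is meant? The standard state of a free energy for dissolved species is a concentration of one mole per litre, in place of the pressure of one atmosphere used for a gas. One molecule goes in here and one comes out. For the other standard state the computed value is a barrier of 24.1 kcal/mol in free energy (harmonic, 1 M) above the reactant at its lowest located minimum at ωB97M-V/def2-TZVP//B3LYP-D3(BJ)/def2-SVP in the gas phase.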